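`Brc1ccc([S@:9]([S:8][CH3:1])=[O:6])cc1>>[CH2:1]=[S:8].Brc1ccc([S:9][OH:6])cc1`

`CC[S@@:9](=[O:6])[S:8][CH3:1]>>CC[S:9][OH:6].[S:8]=[CH2:1]`

The two reactions shown share their class: either one, taken from left to right as drawn, is a syn elimination of a thiosulfinate over five centres, giving a thiocarbonyl compound and a sulfenic acid.

Both reactions begin from the same end of the molecule: a methyl carbon C1 bonded to S8, S8 bonded to S9, and O6 on S9, with H1 as one of the three hydrogens on C1. The left-hand side of each reaction holds one molecule, the thiosulfinate. The right-hand side holds two: the thiocarbonyl compound, made of C1 and S8, and the sulfenic acid, which holds S9, O6 and H1. The bond changes are common to the 4-bromophenyl member and the ethyl member. H1-O6 forms. H1-C1 breaks and S8-S9 breaks, which parts the molecule in two. C1-S8 rises to a double bond. The link from S9 to O6 is drawn double on the left-hand side and single on the right-hand side. The one group that is changed sits directly on S9, an atom whose bonds change, on both sides of the reaction. In the 4-bromophenyl member a ring carbon is bonded to S9, and the bromine stands further off, on the ring carbon opposite. In the ethyl member the methylene end of the ethyl group is bonded to S9.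

Lower means more negative or less positive, and a lower member is named only where the two differ by more than 1.0 kcal/mol; in the solvent model no structure is relaxed again: reactants and products stand as optimised in the gas phase; the level B3LYP-D3(BJ)/def2-SVP and electronic energy are common to the four reaction energies; both reaction energies are defined alike: the difference between the separate, relaxed molecules of the two sides, with the left-hand side subtracted. The 4-bromophenyl member has a reaction energy of 20.7 kcal/mol in the gas phase, the ethyl member one of 22.3 kcal/mol, so that the 4-bromophenyl member lies 1.6 kcal/mol lower. In a conductor-like polarizable continuum model of toluene the 4-bromophenyl member shows a reaction energy of 19.5 kcal/mol, the ethyl member one of 21.2 kcal/mol; the difference comes to 1.7 kcal/mol, and the lower value belongs to the 4-bromophenyl member. The difference, the ethyl member's reaction energy less the 4-bromophenyl member's, is itself a reaction energy: that of a formal exchange, the ethyl member's reaction run forwards and the 4-bromophenyl member's run backwards. As the medium changes, the 4-bromophenyl member's reaction energy shifts by -1.2 kcal/mol, the ethyl member's by -1.1 kcal/mol; the difference was +1.6 kcal/mol and becomes +1.7 kcal/mol: a change of 0.1 kcal/mol. From 51 reactions of this class 64 pairs were formed and counted: one reaction energy shifts by 1.2 kcal/mol and a pair's difference by 0.2 kcal/mol (median sizes); in eight pairs out of ten the difference changes by 0.7 kcal/mol at most; ranking is possible in the gas phase for 52 pairs: in the conductor-like model of toluene the ranking comes out the same in 49, opposite in none, too close to call in 3; that count includes this pair. For a pair of the class that was not counted, no correction is applied: the difference in the gas phase is taken over in the conductor-like model of toluene, and eight times out of ten that misses by 0.7 kcal/mol or less; in 49 of the 52 ranked pairs the lower member stays the same; the 0.2 kcal/mol of a difference compares with 1.2 kcal/mol for a reaction energy on its own: at least double; agreement between the two settings is counted; the accuracy of the continuum model is a separate matter. Held against that rule, this pair's difference changes by 0.1 kcal/mol, within the rule's 0.7 kcal/mol; the ranking is the same both times: the 4-bromophenyl member lies lower in the gas phase and in the conductor-like model of toluene.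

How often such an estimate holds was counted on some computed cases of the class; for further cases it may hold less often.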